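`C[C:1](C)=[CH:2]N.C=[C:8](C)[NH:3]N`

Two methyl groups sit on C1, and an amino group and one hydrogen sit on C2, in the reaction as drawn: `C[C:1](C)=[CH:2]N.C=[C:8](C)[NH:3]N>>C=[C:8](C)[C:1](C)(C)[C@H:2](N)[NH:3]N`. This step is classed by the bonds that change in it: a carbon-carbon bond forms, a carbon-nitrogen bond forms, a carbon-nitrogen bond breaks and a carbon-carbon double bond becomes a single bond; the other members are steps that start from two molecules, taken from a public data set and computed anew, that share this pattern. In the steps of one class the same bonds change and the same ones share an atom; the members have at most 10 non-hydrogen atoms. The enamine `C[C:1](C)=[CH:2]N` holds its only double bond between C1 and C2, and its amino nitrogen is attached directly to C2. The hydrazine `C=[C:8](C)[NH:3]N` carries an alkenyl substituent on N3. The attachment point of that substituent is C8, a carbon that bears a methylene end through a double bond and a methyl group and has no hydrogen of its own. N3 bears one hydrogen and the amino group that completes the nitrogen-nitrogen unit. Two bonds form between the molecules. C8-C1 is a new carbon-carbon bond, which links the alkenyl carbon to the dimethyl-substituted end of the enamine. N3-C2 is a new carbon-nitrogen bond, which links the inner hydrazine nitrogen to the amino-bearing end. One bond breaks: N3-C8 is lost from the hydrazine. C1-C2 drops to a single bond. At the saddle point the reacting atoms C1, C2, N3 and C8 form a ring of four atoms. In the product `C=[C:8](C)[C:1](C)(C)[C@H:2](N)[NH:3]N`, C1 is a quaternary carbon that bears C8, and C2 is a stereocentre, drawn with a defined configuration, that bears the hydrazine unit through N3 beside its amino group and hydrogen. Geometries from B3LYP-D3(BJ)/def2-SVP; on them electronic energies in the gas phase, barriers from the separated molecules. From M06-2X/def2-TZVP to ωB97M-V/def2-TZVP this step's barrier goes from 60.3 kcal/mol to 58.8 kcal/mol: by -1.5 kcal/mol. Its class, 217 steps computed alike, has a median of -0.9 kcal/mol for that change, with eight of ten from -2.0 kcal/mol to +0.2 kcal/mol: this step lies inside that span. A median move of -0.9 kcal/mol is less than the scatter around it: the allowance counts for more than the median; for a next step of this class computed alike, add the class's median to its barrier at M06-2X/def2-TZVP and allow 1.1 kcal/mol either way for the barrier at ωB97M-V/def2-TZVP: in the class itself that held for eight of ten or more of the steps. This step's own barriers, 60.3 kcal/mol at M06-2X/def2-TZVP and 58.8 kcal/mol at ωB97M-V/def2-TZVP, differ by 1.5 kcal/mol; the sum with the median, 59.4 kcal/mol, is 0.6 kcal/mol off, within the allowance. The 217 steps counted include this step.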